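The ethyl member: `CC[C@@H]1[C@@H](C=O)[C@H:8]2[N:6]=[N:7][C@@H:9]1[CH:2]=[N:1]2>>CC[C@@H]1[C@@H](C=O)[CH:8]=[N:1][CH:2]=[CH:9]1.[N:7]#[N:6]`

The trifluoromethyl member: `O=C[C@@H]1[C@@H](C(F)(F)F)[C@H:9]2[CH:2]=[N:1][C@@H:8]1[N:6]=[N:7]2>>O=C[C@@H]1[C@@H](C(F)(F)F)[CH:9]=[CH:2][N:1]=[CH:8]1.[N:7]#[N:6]`

Taken from left to right as drawn, each of the two reactions is a retro-Diels-Alder loss of dinitrogen from the bridged adduct of an azine and an alkene or allene.

Same in both, for my notes: the labelled core and the formyl group, which sits on the unlabelled ring carbon bonded to C8. Left-hand side of the ethyl member and of the trifluoromethyl member alike: one bridged bicyclic molecule with C8 and C9 as bridgeheads. Three two-atom bridges join them: N6 double-bonded to N7, N1 double-bonded to C2, and the two unlabelled ring carbons. Right-hand side: two molecules, a six-membered ring with one nitrogen in it, and dinitrogen. The ring holds C8, N1, C2, C9 and the two unlabelled carbons; the dinitrogen is N6 and N7. Bond changes, identical for both members: C9-N7 and N6-C8 break. C8-N1 rises to a double bond, and so does C9-C2. N1-C2 drops to a single bond. N7-N6 rises to a triple bond. The one changed group: ethyl in the ethyl member, trifluoromethyl in the trifluoromethyl member. On each side it stands on the unlabelled ring carbon bonded to C9, next to an atom whose bonds change.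

Right-hand side less left-hand side, taken between the separate, relaxed molecules of the two sides: that is either member's reaction energy; only the medium changes; the reaction energies stay electronic and at B3LYP-D3(BJ)/def2-SVP; structures are not part of the comparison: reactants and products are the gas-phase ones in both media; lower means more negative or less positive, and a lower member is named only where the two differ by more than 1.0 kcal/mol.

Taken in the gas phase, the reaction energy is -28.3 kcal/mol in the ethyl member's case and -30.7 kcal/mol in the trifluoromethyl member's: the trifluoromethyl member is lower in reaction energy by 2.4 kcal/mol.

In a conductor-like polarizable continuum model of toluene, -26.8 kcal/mol is computed as the reaction energy of the ethyl member, -29.5 kcal/mol as that of the trifluoromethyl member; the two differ by 2.7 kcal/mol, with the trifluoromethyl member the lower.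

The trifluoromethyl member's reaction energy less the ethyl member's equals the energy of an exchange on paper, in which the trifluoromethyl member's reaction runs forwards and the ethyl member's backwards.

Putting the conductor-like model of toluene in place of the gas phase shifts the ethyl member's reaction energy by +1.5 kcal/mol and the trifluoromethyl member's by +1.2 kcal/mol; with its sign, the difference is -2.4 kcal/mol before and -2.7 kcal/mol after the change, 0.3 kcal/mol apart.

Within the class (416 counted pairs from 385 reactions), signs aside, the median is 1.3 kcal/mol for a reaction energy's shift and 0.2 kcal/mol for a difference's change, and 0.4 kcal/mol bounds the change in eight pairs out of ten; for the 191 pairs that can be ranked in the gas phase, the ranking in the conductor-like model of toluene is the same in 179, reversed in none and too close to call in 12; the pairs counted for the class include this pair.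

In the case of one more pair from this class, the difference in the gas phase is kept as the estimate in the conductor-like model of toluene, with 0.4 kcal/mol either way covering eight cases out of ten; of the 191 ranked pairs the ranking survives in 179; a difference changes by 0.2 kcal/mol in the median, a reaction energy on its own shifts by 1.3 kcal/mol: at least twice as much; the counts compare one setting with the other and give no verdict on the continuum model.

The rule, applied to this pair, misses by 0.3 kcal/mol, within the 0.4 kcal/mol allowed; and the trifluoromethyl member keeps the lower reaction energy from the gas phase to the conductor-like model of toluene.

How often such an estimate holds was counted on some computed cases of the class; for further cases it may hold less often.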